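Question: for the step below, how high is the barrier, how long are the two forming bonds at the transition state, and how far along the path does that transition state lie?

The forecaster could see the structures, the bonds that change, the level and the medium, and it could see no number of the calculation. The step as drawn is `C[C:9]#[N+:8][CH2-:3].CCC/[CH:5]=[CH:6]/C>>CCC[C@@H:5]1[C:9](C)=[N:8][CH2:3][C@H:6]1C`. As drawn, from left to right, this step is a 1,3-dipolar cycloaddition of a nitrile ylide to an alkene. Partner A is `[CH2-:3][N+:8]#[C:9]C`, which bears C3, N8 and C9, and partner B is `C/[CH:6]=[CH:5]/CCC`, which bears C5 and C6.

The drawing gives the following. Partner A is a chain of three heavy atoms, C3, N8 and C9, with a formal negative charge on the methylene end C3, a formal positive charge on N8 and a methyl group on C9. Partner B has a double bond between C5 and C6, with a propyl group on C5 and a methyl group on C6, and these two groups stand trans. C9-C5 and C3-C6 form in the same step, C5-C6 drops to a single bond, and N8-C9 drops from a triple to a double bond. The drawn product has a five-membered ring with a carbon-nitrogen double bond in it.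

From these structures one would expect partner A to be a reactive dipole, with its filled orbital donating into the empty orbital of partner B. The forecaster reasoned that two alkyl groups on the alkene should make it a poor acceptor. It expected the barrier to lie above that of an unsubstituted alkene. The forecaster thought that the reactivity of the dipole should limit that barrier, and that bending at C9 should be cheap.

For the forming bonds, the methylene end C3 was expected to carry the donor character (probably a mistake, as the more nucleophilic end of such a nitrile ylide is usually the nitrile carbon, here C9) and to stand open to attack, so on that view C3-C6 should be the shorter bond at the transition state. The forecaster expected C9-C5 to be the longer one, because that bond joins the substituted carbon C9 to the propyl-bearing carbon C5. It also reasoned that contact between the methyl group on C9 and the propyl group on C5 should stretch C9-C5 further. The forecaster argued that turning a dipole and a double bond into two single bonds and a stable ring should release a great deal of energy. It concluded that the transition state should lie early, with both forming bonds long.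

Now the energies: the level is ωB97M-V/def2-TZVP//B3LYP-D3(BJ)/def2-SVP in the gas phase, the energies are given in electronic energy with zero-point energy and a barrier is counted from the complex of the two partners, unless something else is named. How high is the climb? Level after level on the same structures (the saddle point and the minima on both sides, from B3LYP-D3(BJ)/def2-SVP), the barrier in electronic energy with zero-point energy above the complex of the two partners in the gas phase reads 11.0 kcal/mol at B3LYP-D3(BJ)/def2-SVP, 12.5 kcal/mol at M06-2X/6-311+G(d,p), 10.4 kcal/mol at PBE0-D3(BJ)/def2-TZVP, 14.4 kcal/mol at ωB97X-D/def2-TZVP and 12.9 kcal/mol at ωB97M-V/def2-TZVP. The blind forecast of 13.0 kcal/mol for the barrier in electronic energy with zero-point energy above the complex of the two partners at ωB97M-V/def2-TZVP//B3LYP-D3(BJ)/def2-SVP in the gas phase turned out 0.1 kcal/mol too high, which counts as a hit. Next comes a reaction energy that comes to -67.8 kcal/mol in electronic energy with zero-point energy between the minima at the two ends of the path at ωB97M-V/def2-TZVP//B3LYP-D3(BJ)/def2-SVP in the gas phase.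

What does the saddle point look like? It has a single imaginary frequency of 338i cm-1, and the path runs in one stage. Of the stretching of the two forming bonds in the imaginary mode, C9-C5 makes up 33%, and of the stretching of the two forming bonds in the imaginary mode, C3-C6 makes up 67%. The optimised structure has C9-C5 measuring 2.41 Å at the transition state. The forecast of 2.55 Å for C9-C5 turned out 0.14 Å too long, which counts as a hit. For the other forming bond, the calculation has C3-C6 measuring 2.51 Å. The forecast of 2.20 Å for C3-C6 turned out 0.31 Å too short. Of the two, C9-C5 at the transition state, 2.41 Å, is shorter than C3-C6, 2.51 Å. The forecast that C3-C6 would be the shorter bond does not hold. The path ends with C9-C5 measuring 1.53 Å at the product end of the path and C3-C6 measuring 1.55 Å.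

What does it cost to reach this geometry? The bill opens with 11.4 kcal/mol of electronic energy to distort partner A into its transition-state shape at B3LYP-D3(BJ)/def2-SVP in the gas phase. It goes on with 5.7 kcal/mol of electronic energy to distort partner B into its transition-state shape at B3LYP-D3(BJ)/def2-SVP in the gas phase. Set against these stands an electronic interaction energy of -10.9 kcal/mol between the two distorted partners at the transition state at B3LYP-D3(BJ)/def2-SVP in the gas phase.

Where does the charge go? Bond orders are Wiberg bond orders in the IAO basis and charges are IAO charges, at B3LYP-D3(BJ)/def2-SVP. Partner A has given up 0.09 e of charge at the transition state, and partner B has taken up 0.09 e of charge at the transition state. The pair of charges at one end of the dipole is -0.06 e on C9 at the reactant end of the path and 0.05 e on C9 at the transition state. At the methylene end the pair is -0.29 e on C3 at the reactant end of the path and -0.26 e on C3 at the transition state.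

How far have the bonds come? The forming bonds show a C9-C5 bond order of 0.23 and a C3-C6 bond order of 0.24. Beside them stand a C5-C6 bond order of 1.66 and a C3-N8 bond order of 1.43. At the transition state, C3-C6 and C9-C5 are about equally far along. On average the two forming bonds stand at 24% of their change in bond order at the transition state. The blind forecast that the transition state would be early holds: the saddle point is early.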